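Student: How high is the barrier for closing `CO/[CH:1]=[N:4]\C[CH:5]=[O:7]` to `COC1OC2CN21`, and what does the number look like when other levels of theory are applied to the same step?

Tutor: Start with the ring in which the bonds change. At the saddle point the reacting atoms C1, N4, C5 and O7 form a ring of four atoms. You can read the whole event from the labelled reaction, `CO/[CH:1]=[N:4]\C[CH:5]=[O:7]>>CO[CH:1]1[O:7][CH:5]2C[N:4]21`. In the open chain, C1 carries the methoxy group and is doubly bonded to N4. N4 is joined through a methylene group to the aldehyde carbon C5, which is doubly bonded to O7. In the product two new bonds appear: C5-N4 forms and C1-O7 forms. Each double bond pays for one of them: C5-O7 drops to a single bond, and C1-N4 drops to a single bond. Look at the product as drawn and you see a bicycle, in which a three-membered ring and a four-membered ring share one bond.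

Now the method. The saddle point and the minima on both sides of it were optimised at B3LYP-D3(BJ)/def2-SVP in the gas phase. Every other level enters as a single point on those structures. That leaves us three questions. How high is the barrier at the geometry's own level? What does each of the other levels give for it? And by how much does each differ from the starting value?

Before any energy we need a convention: unless something else is named, an energy here is an electronic energy at B3LYP-D3(BJ)/def2-SVP in the gas phase, and a barrier is counted from the minimum at the reactant end of the path.

On the barriers, keeping the structures of the saddle point and of the minima on both sides as B3LYP-D3(BJ)/def2-SVP gave them, the barrier in electronic energy above the minimum at the reactant end of the path in the gas phase is 68.4 kcal/mol at B3LYP-D3(BJ)/def2-SVP, 68.5 kcal/mol at B3LYP/def2-SVP, 66.7 kcal/mol at M06-2X/def2-TZVP and 65.0 kcal/mol at ωB97M-V/def2-TZVP.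

The reaction energies deserve a paragraph of their own. At the geometry's own level the closure comes with a 40.3 kcal/mol reaction energy in electronic energy between the minima at the two ends of the path at B3LYP-D3(BJ)/def2-SVP in the gas phase. Leaving out the dispersion term, the calculation has a 40.1 kcal/mol reaction energy in electronic energy between the minima at the two ends of the path at B3LYP/def2-SVP//B3LYP-D3(BJ)/def2-SVP in the gas phase. The next level yields a 31.7 kcal/mol reaction energy in electronic energy between the minima at the two ends of the path at M06-2X/def2-TZVP//B3LYP-D3(BJ)/def2-SVP in the gas phase. The remaining level returns a 33.8 kcal/mol reaction energy in electronic energy between the minima at the two ends of the path at ωB97M-V/def2-TZVP//B3LYP-D3(BJ)/def2-SVP in the gas phase.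

Now back to the barrier, and to the third question, taking the levels in the same order. In electronic energy in the gas phase, the change from B3LYP-D3(BJ)/def2-SVP to B3LYP/def2-SVP//B3LYP-D3(BJ)/def2-SVP moves the barrier, counted from the minimum at the reactant end of the path, by 0.1 kcal/mol, which counts as about the same. In electronic energy in the gas phase, the change from B3LYP-D3(BJ)/def2-SVP to M06-2X/def2-TZVP//B3LYP-D3(BJ)/def2-SVP lowers the barrier, counted from the minimum at the reactant end of the path, by 1.7 kcal/mol. In electronic energy in the gas phase, the change from B3LYP-D3(BJ)/def2-SVP to ωB97M-V/def2-TZVP//B3LYP-D3(BJ)/def2-SVP lowers the barrier, counted from the minimum at the reactant end of the path, by 3.4 kcal/mol.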